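`COC(=O)c1ccc([C:10]2=[C:1](C)[C:8](=[O:7])[C:6](=[O:2])[O:5]2)cc1`

O5-C6 and C6-C8 are the two bonds that have to break in `COC(=O)c1ccc([C:10]2=[C:1](C)[C:8](=[O:7])[C:6](=[O:2])[O:5]2)cc1>>COC(=O)c1ccc([C:10]([C:1](C)=[C:8]=[O:7])=[O:5])cc1.[C-:6]#[O+:2]`, and every other change is one of order between atoms that stay joined.

The step drawn here, read from left to right, is a loss of carbon monoxide from a furan-2,3-dione to an alpha-oxoketene.

What is the starting molecule? It is a five-membered ring of O5, C10, C1, C8 and C6. A double bond joins C10 and C1. C8 and C6 are neighbours in the ring, and each carries a carbonyl oxygen outside it, O7 on C8 and O2 on C6. O5 is the ring oxygen, joined to C6 on one side and to C10 on the other.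

What else sits at the reacting atoms? C10 bears a phenyl ring, which carries a methyl ester group para to C10. C1 bears a methyl group. C8 and C6 bear nothing beyond their ring neighbours and their carbonyl oxygens.

Which atoms leave? C6 is the atom between the two breaking bonds. It departs with O2 as `[C-:6]#[O+:2]`, and C6-O2, drawn as a double bond on the ring, is a triple bond there.

What is new in the organic product? Of the five ring atoms, four remain, now as the open chain O5, C10, C1, C8 in `COC(=O)c1ccc([C:10](=[O:5])[C:1](C)=[C:8]=[O:7])cc1`. O5-C10 rises to a double bond, C1-C10 drops to a single bond and C8-C1 rises to a double bond. O5 is now a carbonyl oxygen on C10 alone, and C8 bears only C1 and O7, as the ketene end of the chain.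

On geometries from B3LYP-D3(BJ)/def2-SVP throughout: electronic energies in the gas phase, with barriers from the reactant at its lowest located minimum. This step's barrier is 35.6 kcal/mol at B3LYP-D3(BJ)/def2-SVP and 31.3 kcal/mol at B3LYP-D3(BJ)/def2-TZVP: it moves by -4.3 kcal/mol. Its class, 219 steps computed alike, has a median of -3.4 kcal/mol for that change, with eight of ten from -4.3 kcal/mol to -2.9 kcal/mol: this step lies at the lower edge of that span. In eight of ten or more of these steps the class's median, added to the barrier at B3LYP-D3(BJ)/def2-SVP, gave the barrier at B3LYP-D3(BJ)/def2-TZVP to within 0.9 kcal/mol: on a next step of the class computed alike allow for that much. Tried on this step: 32.2 kcal/mol expected, 31.3 kcal/mol found at B3LYP-D3(BJ)/def2-TZVP: off by 0.9 kcal/mol, inside the allowance.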